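In `C/[N:8]=[C:2](C)/[CH:6]=[C:3](/C)[O:7][C:4](=O)C1CC1>>C[N:8](/[C:2](C)=[CH:6]\[C:3](C)=[O:7])[C:4](=O)C1CC1`, the bond to be made is N8-C4 and the bond to be broken is O7-C4. As drawn, from left to right, this step is a 1,5-shift of an acyl group from oxygen to nitrogen. The reactant `C/[N:8]=[C:2](C)/[CH:6]=[C:3](/C)[O:7][C:4](=O)C1CC1` contains an open chain of five atoms running N8, C2, C6, C3, O7, with the acyl carbon C4 attached at the oxygen end. N8 is an imine nitrogen: it carries a methyl group and is double-bonded to C2. C2 carries a methyl group of its own and is joined by a single bond to C6, the one carbon of the chain that bears a hydrogen. C6 is double-bonded to C3, which carries the third methyl group and is singly bonded to O7. O7 is the ester oxygen that links C3 to C4. C4 is the carbonyl carbon of that ester; besides O7, it holds a carbonyl oxygen and a cyclopropyl group, a ring of three carbons. Neither structure carries a formal charge. Along the chain the bond orders change in alternation. C2-C6 rises to a double bond, and C3-O7 rises to a double bond. N8-C2 drops to a single bond, and C6-C3 drops to a single bond. The product `C[C:3](=[O:7])/[CH:6]=[C:2](/C)[N:8](C)[C:4](=O)C1CC1` is a tertiary amide and a ketone joined through a carbon-carbon double bond: N8 now bears its methyl group, C2 and C4, C4 is the amide carbonyl carbon, and O7 is the ketone oxygen on C3. The geometries come from B3LYP-D3(BJ)/def2-SVP; the barriers, electronic energies in the gas phase, count from the reactant at its lowest located minimum. This step's barrier reads 6.5 kcal/mol at B3LYP/def2-SVP and 5.8 kcal/mol at B3LYP-D3(BJ)/def2-SVP, a move by -0.7 kcal/mol. Over 64 steps of the class, computed alike, that change has a median of -1.8 kcal/mol; its middle eight tenths run from -4.8 kcal/mol to -0.6 kcal/mol: this step lies inside that span. For a next step of this class computed alike: add the class's median to the barrier at B3LYP/def2-SVP and allow for 3.0 kcal/mol: so near the sum came to the barrier at B3LYP-D3(BJ)/def2-SVP in eight of ten or more of these steps. This step's own sum, 4.7 kcal/mol, misses its barrier at B3LYP-D3(BJ)/def2-SVP by 1.1 kcal/mol: within the allowance.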